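Student: From the structures alone, `N#Cc1cccc([N:1]=[N+:2]=[N-:6])c1.FC(F)C[C:5]#[CH:8]>>N#Cc1cccc(-[n:1]2[n:2][n:6][cH:8][c:5]2CC(F)F)c1`, how close can one come to the barrier and to the look of the transition state?

Tutor: The forecaster thought that the aryl azide would add across the terminal alkyne, and that a five-membered ring would close in one concerted move. The step drawn here, read from left to right, is a 1,3-dipolar cycloaddition of an azide to an alkyne. Partner A is `N#Cc1cccc([N:1]=[N+:2]=[N-:6])c1`, which bears N1, N2 and N6, and partner B is `[CH:8]#[C:5]CC(F)F`, which bears C5 and C8. In the drawn product N1 carries the ring with the cyano group, C5 carries the difluoroethyl chain, and C8 keeps its hydrogen. Two bonds form, N1-C5 and N6-C8.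

Let us take the barrier as the forecaster did. The forecaster reasoned that the aryl ring on N1 and the difluoroethyl chain on C5 would get in each other's way on neighbouring ring atoms. It thought that the cyano group and the fluorinated chain would each pull on electrons only mildly, and that neither would activate the pair strongly. It argued that two molecules becoming one would add an entropic cost on top of the electronic barrier. From these items the forecaster inferred a figure for the free-energy barrier.

The geometry came next in that reasoning. It reasoned that N6 would be the more accessible end of the dipole, and mistook it for the more nucleophilic end, which in an azide is the substituted nitrogen, here N1. It expected N6-C8 to be the more advanced bond because that bond would join N6 to an open terminal carbon. It expected N1-C5 to trail because that bond would bring two substituted centres together. The forecaster guessed a length for each of these two bonds. It pictured the alkyne as only slightly bent and the azide as only slightly distorted. The forecaster concluded that the transition state would sit at a central position along the path.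

Student: And what does the calculation give, one item after the other?

Tutor: Begin with the gap between the partners at the substituted carbon. The optimised structure has N1-C5 at 2.27 Å at the transition state, and the forecast of 2.30 Å for N1-C5 came out 0.03 Å too long, which counts as a hit. At the terminal carbon the computed geometry has N6-C8 at 2.08 Å; the forecast of 2.15 Å for N6-C8 came out 0.07 Å too long, which counts as a hit. For scale, the path ends with N1-C5 at 1.37 Å at the product end of the path and N6-C8 at 1.36 Å.

Student: How far along do those distances put the bonds?

Tutor: Bond orders answer that. The bond orders are of Wiberg's kind, in the IAO basis and the charges are IAO charges, at B3LYP-D3(BJ)/def2-SVP. The two forming bonds carry an N1-C5 bond order of 0.25 at the transition state and an N6-C8 bond order of 0.35. Within the partners the calculation has an N2-N6 bond order of 2.11 and a C5-C8 bond order of 2.52. N1-C5 stands at 20% of its change in bond order, and N6-C8 stands at 26% of its change in bond order. On average the two forming bonds stand at 23% of their change in bond order. The blind forecast that the transition state would be central does not hold: this is an early transition state.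

Student: Has any charge passed between the partners by then?

Tutor: Yes, and the two partners balance. Partner B has given up 0.04 e of charge at the transition state, and partner A has taken up 0.04 e of charge at the transition state. Atom by atom, N1 starts with a charge of -0.26 e on N1 at the reactant end of the path and comes to a charge of -0.19 e on N1 at the transition state. On the frontier orbitals, the gap from the HOMO of partner A to the LUMO of partner B at B3LYP-D3(BJ)/def2-SVP, 7.6 eV, is larger than the gap from the HOMO of partner B to the LUMO of partner A at B3LYP-D3(BJ)/def2-SVP, 5.8 eV.

Student: Then what about the energy? How high is the climb?

Tutor: First the convention for everything that comes: energies are given in free energy (harmonic, 1 M) at ωB97M-V/def2-TZVP//B3LYP-D3(BJ)/def2-SVP in the gas phase and a barrier is counted from the separated molecules, unless something else is named. Over the whole step the calculation has a reaction energy that comes to -53.3 kcal/mol between the separate, relaxed molecules of the two sides, in free energy (harmonic, 1 M) at ωB97M-V/def2-TZVP//B3LYP-D3(BJ)/def2-SVP in the gas phase. Reaching the transition state has a price in distortion of both molecules: the electronic distortion energy of partner A at B3LYP-D3(BJ)/def2-SVP in the gas phase, 19.7 kcal/mol, is larger than that of partner B, 9.3 kcal/mol. The 19.7 kcal/mol of electronic energy to distort partner A, the 9.3 kcal/mol of electronic energy to distort partner B and the electronic interaction energy of -15.6 kcal/mol between them add up to the barrier of 13.4 kcal/mol in electronic energy above the separated molecules at B3LYP-D3(BJ)/def2-SVP in the gas phase.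

The medium is the next question. At B3LYP-D3(BJ)/def2-SVP, in electronic energy, a conductor-like polarizable continuum model of acetonitrile in place of the gas phase raises the barrier, counted from the separated molecules, by 1.8 kcal/mol. At B3LYP-D3(BJ)/def2-SVP, in electronic energy, the SMD (solvation model based on density) continuum model of toluene in place of the gas phase moves the barrier, counted from the separated molecules, by 0.1 kcal/mol: the two values count as about the same.

The last question is the free-energy barrier itself. One set of structures, the saddle point and the minima on both sides as optimised at B3LYP-D3(BJ)/def2-SVP, gives a barrier in free energy (harmonic, 1 M) above the separated molecules in the gas phase of 24.5 kcal/mol at B3LYP-D3(BJ)/def2-SVP, 30.8 kcal/mol at ωB97X-D/6-311+G(d,p), 29.0 kcal/mol at ωB97X-D/def2-SVP, 33.4 kcal/mol at ωB97X-D/def2-TZVP and 31.2 kcal/mol at ωB97M-V/def2-TZVP. The blind forecast of 30.0 kcal/mol for the barrier in free energy (harmonic, 1 M) above the separated molecules at ωB97M-V/def2-TZVP//B3LYP-D3(BJ)/def2-SVP in the gas phase came out 1.2 kcal/mol too low, which counts as a hit.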